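The bonds to be made and broken come straight from the labels in this scheme: `[CH:3]#[N+:8][CH2-:4].CC[C:5]#[C:2]C(=O)OC>>CC[C:5]1=[C:2](C(=O)OC)[CH2:4][N:8]=[CH:3]1`. The step drawn here, read from left to right, is a 1,3-dipolar cycloaddition of a nitrile ylide to an alkyne. Two bonds form, C3-C5 and C4-C2, both between carbon atoms, and none breaks outright.

The ylide is a chain of three heavy atoms: C3, N8 and C4. C3 carries one hydrogen and is triply bonded to N8. N8 bears the formal positive charge and is singly bonded to C4. C4 carries two hydrogens and the formal negative charge. Each end of this chain is a carbon that takes up a new bond, and N8 in the middle gains no new partner.

The alkyne has its triple bond between C5 and C2. C5 bears an ethyl group. C2 bears a methyl ester group, attached through its carbonyl carbon. Neither alkyne carbon carries a hydrogen.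

As drawn, the ends pair up in one definite way. C3, the end with one hydrogen, joins C5, the carbon with the ethyl group, and C3-C5 is the new bond there. C4, the methylene end, joins C2, the carbon with the ester group, and C4-C2 is the new bond there. C5-C2 is a triple bond in the alkyne and is drawn as a double bond in the product. The triple bond from C3 to N8 is also drawn as a double bond in the product.

The product holds a new five-membered ring, closed by C3-C5 and C4-C2. Its formal charges are gone: N8 is neutral and C4 is a ring methylene, while C5 keeps the ethyl group and C2 keeps the ester group.

B3LYP-D3(BJ)/def2-SVP for energies, geometries and harmonic frequencies alike, ideal gases at 298.15 K and 1 atm each; in this class two molecules meet at the saddle point, and barriers count from the separated molecules. From electronic to Gibbs free energy a barrier adds three changes: zero-point energy, thermal enthalpy, and entropy times minus the temperature. A correction of +13.6 kcal/mol leads from 2.2 kcal/mol in electronic energy to 15.8 kcal/mol in free energy. Two molecules become one unit at the saddle point, so free motion turns into vibration: the entropy term alone comes to +13.0 kcal/mol. In the 31 reactions counted for this class the median correction is +12.4 kcal/mol, four in five from +11.3 kcal/mol to +13.9 kcal/mol; here it lies inside that range. A margin of 1.5 kcal/mol around the electronic barrier plus 12.4 kcal/mol took in at least four in five of these reactions: keep it for a further reaction. For this reaction the sum is 14.6 kcal/mol, the computed barrier 15.8 kcal/mol: a gap of 1.2 kcal/mol, inside the margin.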